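The ring comes first. In `[H]/[N:9]=[C:6](\N(C)N)[NH:8][CH:7](OC)[CH3:2]>>[H]/[N:8]=[C:6](\N(C)N)[NH2:9].CO[CH:7]=[CH2:2]` I count six reacting atoms around the ring at the saddle point: N9, C6, N8, C7, C2 and H2.

Now I read the structures. C7 carries the methoxy group and is bonded to N8. C2 is the methyl carbon bonded to C7, and H2 is one of its hydrogens. C6 is bonded to three nitrogens: N9 by a double bond, N8 by a single bond, and a third one that bears a methyl group and an amino group. I walk round the ring. N9-H2 forms. C2-H2 breaks. C7-N8 breaks. C7-C2 rises to a double bond. C6-N8 rises to a double bond. C6-N9 drops to a single bond. One molecule becomes two: `[H]/N=C(/N)N(C)N` and `C=COC`.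

I fix the structures next. The saddle point and the minima on both sides were optimised at B3LYP-D3(BJ)/def2-SVP, in gas phase. Every other level here is a single point on those structures.

Now my questions. How high is this saddle point above the minimum on the reactant side? How far does that number differ from one level to the next? And what of the reaction energy? I leave all three open for now. What follows is electronic energy at B3LYP-D3(BJ)/def2-SVP in the gas phase wherever nothing else is named, with each barrier counted from the minimum at the reactant end of the path.

I take the shifts before the barriers, and I take the levels in the order their names suggest. One level keeps the basis set of the geometry's own level. In electronic energy in the gas phase, the change from B3LYP-D3(BJ)/def2-SVP to B3LYP/def2-SVP//B3LYP-D3(BJ)/def2-SVP moves the barrier, counted from the minimum at the reactant end of the path, by 0.4 kcal/mol, which counts as about the same.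

Two levels remain, and each carries another basis set. I take the first of them. In electronic energy in the gas phase, the change from B3LYP-D3(BJ)/def2-SVP to M06-2X/def2-TZVP//B3LYP-D3(BJ)/def2-SVP raises the barrier, counted from the minimum at the reactant end of the path, by 5.0 kcal/mol. Now the second. In electronic energy in the gas phase, the change from B3LYP-D3(BJ)/def2-SVP to ωB97M-V/def2-TZVP//B3LYP-D3(BJ)/def2-SVP raises the barrier, counted from the minimum at the reactant end of the path, by 4.9 kcal/mol.

Now the barriers themselves, in that same order. I start from the geometry's own level, and the step faces a 46.0 kcal/mol barrier in electronic energy above the minimum at the reactant end of the path at B3LYP-D3(BJ)/def2-SVP in the gas phase. Next comes a 46.4 kcal/mol barrier in electronic energy above the minimum at the reactant end of the path at B3LYP/def2-SVP//B3LYP-D3(BJ)/def2-SVP in the gas phase. Then the step faces a 51.0 kcal/mol barrier in electronic energy above the minimum at the reactant end of the path at M06-2X/def2-TZVP//B3LYP-D3(BJ)/def2-SVP in the gas phase. Last stands a 50.9 kcal/mol barrier in electronic energy above the minimum at the reactant end of the path at ωB97M-V/def2-TZVP//B3LYP-D3(BJ)/def2-SVP in the gas phase.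

Now the reaction energies, in that order again. The step has a reaction energy of 11.6 kcal/mol in electronic energy between the minima at the two ends of the path at B3LYP-D3(BJ)/def2-SVP in the gas phase. Next comes a reaction energy of 12.2 kcal/mol in electronic energy between the minima at the two ends of the path at B3LYP/def2-SVP//B3LYP-D3(BJ)/def2-SVP in the gas phase. Then the step has a reaction energy of 11.7 kcal/mol in electronic energy between the minima at the two ends of the path at M06-2X/def2-TZVP//B3LYP-D3(BJ)/def2-SVP in the gas phase. Last stands a reaction energy of 11.7 kcal/mol in electronic energy between the minima at the two ends of the path at ωB97M-V/def2-TZVP//B3LYP-D3(BJ)/def2-SVP in the gas phase.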